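Sulfine plus tert-butyl alkyne, two regiochemical paths; notes for later.

Start with what is drawn. In `C1COC(/[CH:4]=[S+:6]/[O-:8])O1`, C4 carries one hydrogen and the dioxolane ring and is double-bonded to S6. S6 carries O8, with the plus charge on sulfur and the minus charge on oxygen. In `CC(C)(C)[C:5]#[CH:3]`, C5 carries the tert-butyl group and C3 carries only a hydrogen, with the triple bond between them. The reacting ends are C4 and O8 on one molecule, C3 and C5 on the other. Two bonds form on either path, and the fork is simply which alkyne carbon goes to which end.

On the substituted carbon at oxygen path, C4-C3 and O8-C5 are the new bonds, and the product is `CC(C)(C)[C:5]1=[CH:3][C@@H:4](C2OCCO2)[S:6][O:8]1`. On the substituted carbon at carbon path, C4-C5 and O8-C3 are the new bonds, and the product is `CC(C)(C)[C:5]1=[CH:3][O:8][S:6][C@@H:4]1C1OCCO1`. Either way C4-S6 drops to a single bond, and the alkyne ends up as a ring double bond.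

Now what one would read into this before any calculation. The forecaster reasoned that the substituted carbon at carbon path would push the dioxolane-bearing C4 and the tert-butyl-bearing C5 toward each other. The forecaster expected repulsion between those two groups to raise that barrier. The forecaster pictured the other path as keeping the two groups apart on opposite ends of the forming ring. The forecaster argued that the terminal carbon C3 would carry the larger orbital coefficient and that pairing it with C4 would give the better overlap. The forecaster expected that the substituted carbon at oxygen path would have the lower barrier, and that the repulsion avoided at C4-C5 would dominate the gap.

The convention from here on: barriers are counted from the separated molecules; unless something else is named they are given in electronic energy, in the gas phase, at ωB97M-V/def2-TZVP//B3LYP-D3(BJ)/def2-SVP. For the pair of barriers, the blind forecast that the substituted carbon at oxygen path would have the lower barrier holds: the barrier in electronic energy above the separated molecules at ωB97M-V/def2-TZVP//B3LYP-D3(BJ)/def2-SVP in the gas phase on the substituted carbon at carbon path, 25.1 kcal/mol, is higher than that on the substituted carbon at oxygen path, 19.2 kcal/mol. The blind forecast of 4.0 kcal/mol for the gap by which the substituted carbon at oxygen path would lie below the other, both barriers taken in electronic energy above the separated molecules at ωB97M-V/def2-TZVP//B3LYP-D3(BJ)/def2-SVP in the gas phase, came out 1.9 kcal/mol too small, which counts as a hit.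

Now the plain verdict on the fork: the substituted carbon at oxygen path is favoured over the substituted carbon at carbon path, of the paths computed, and the barrier in electronic energy above the separated molecules at ωB97M-V/def2-TZVP//B3LYP-D3(BJ)/def2-SVP in the gas phase of the substituted carbon at carbon path lies 5.9 kcal/mol above that of the substituted carbon at oxygen path.

What do the two transition states look like? At each one, the reacting atoms C3, C4, C5, S6 and O8 form a ring of five atoms. A note on the measure used next: bond orders are Wiberg bond orders in the IAO basis, at B3LYP-D3(BJ)/def2-SVP. For their place on the reaction coordinate, the transition state is early in both paths.

Take the new bonds one path at a time. On the first path, C4-C3 stands at 40% of its change in bond order at the transition state of the substituted carbon at oxygen path, and O8-C5 stands at 21% of its change in bond order. Put in terms of the pair, at the transition state of the substituted carbon at oxygen path, C4-C3 is further along than O8-C5. Turning to the other path, C4-C5 stands at 32% of its change in bond order at the transition state of the substituted carbon at carbon path, and O8-C3 stands at 31% of its change in bond order. The same question there: at the transition state of the substituted carbon at carbon path, C4-C5 and O8-C3 are about equally far along.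

Set the paths side by side, one question at a time. How far has each pair of forming bonds come on average? The mean share of their change in bond order that the two forming bonds have made at the transition state of the substituted carbon at oxygen path, 30%, and that at the transition state of the substituted carbon at carbon path, 32%, are about the same. And how evenly do the two bonds of each pair move? The synchronicity at the transition state of the substituted carbon at carbon path, 0.98, is larger than that at the transition state of the substituted carbon at oxygen path, 0.69.

On to the products, each a five-membered ring in which S6 stays bonded to O8. For the two overall reactions, the reaction energy in electronic energy between the separate, relaxed molecules of the two sides at ωB97M-V/def2-TZVP//B3LYP-D3(BJ)/def2-SVP in the gas phase on the substituted carbon at oxygen path, -58.6 kcal/mol, is lower than that on the substituted carbon at carbon path, -53.0 kcal/mol.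

Last comes the pair of barriers at the level used for the geometries: the barrier in electronic energy above the separated molecules at B3LYP-D3(BJ)/def2-SVP in the gas phase on the substituted carbon at carbon path, 13.5 kcal/mol, is higher than that on the substituted carbon at oxygen path, 8.0 kcal/mol.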